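`O=[C:3](O)[OH:5].C[C:6](N)=[O:8]`

Four atoms, C3, O5, C6 and O8, make up the ring at the saddle point in which every bond of this step changes. The two molecules that meet there are `O=[C:3](O)[OH:5]` and `C[C:6](N)=[O:8]`. In the first, C3 carries a carbonyl oxygen and two hydroxyl groups, and O5 is the oxygen of one of these hydroxyl groups. In the second, C6 carries a methyl group, an amino group and the carbonyl oxygen O8. The drawn product, `C[C:6](N)([O:8][C:3](=O)O)[OH:5]`, shows what has to happen. The C6-O5 bond forms, and the O8-C3 bond forms. The C3-O5 bond breaks, and C6-O8 drops to a single bond. O5 keeps its hydrogen, and O8 now links C6 to C3.

The saddle point and the minima on both sides were optimised at B3LYP-D3(BJ)/def2-SVP, and each other level enters as a single point on those geometries. How high is the saddle point above the separated molecules? What does the dispersion term do to that barrier, and what does going to M06-2X/def2-TZVP or to ωB97M-V/def2-TZVP do to it?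

Unless something else is named, an energy here is an electronic energy at B3LYP-D3(BJ)/def2-SVP in the gas phase, and a barrier is counted from the separated molecules. The opening contrast stays with one functional and one basis set. For this saddle point the calculation finds that at B3LYP-D3(BJ)/def2-SVP, in electronic energy, the D3(BJ) dispersion term lowers the barrier, counted from the separated molecules, by 4.5 kcal/mol. The next two levels differ from the geometry's own level in both functional and basis set. For the one named first, the computed result is that going from B3LYP-D3(BJ)/def2-SVP to M06-2X/def2-TZVP//B3LYP-D3(BJ)/def2-SVP, in electronic energy in the gas phase, raises the barrier, counted from the separated molecules, by 3.2 kcal/mol. For the other, the single points show that going from B3LYP-D3(BJ)/def2-SVP to ωB97M-V/def2-TZVP//B3LYP-D3(BJ)/def2-SVP, in electronic energy in the gas phase, raises the barrier, counted from the separated molecules, by 1.5 kcal/mol.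

Now the barriers themselves, in the same order of levels, with the geometry's own level at the head. In the calculation, on the geometries optimised at B3LYP-D3(BJ)/def2-SVP, the saddle point's and those of the minima on both sides, the barrier in electronic energy above the separated molecules in the gas phase comes to 47.6 kcal/mol at B3LYP-D3(BJ)/def2-SVP, 52.1 kcal/mol at B3LYP/def2-SVP, 50.7 kcal/mol at M06-2X/def2-TZVP and 49.0 kcal/mol at ωB97M-V/def2-TZVP.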